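In `Fc1cc(F)cc([C:4]([CH:5]=[C:8]=[O:6])=[O:9])c1` the carbonyl carbon C4 bears O9 and a difluorophenyl ring, and C5 links it to the ketene carbon C8, which carries O6. In `CO[C:10]#[CH:1]` the alkyne carbon C10 carries a methoxy group, and C1 carries hydrogen. The product is `CO[c:10]1[o:9][c:4](-c2cc(F)cc(F)c2)[cH:5][c:8](=[O:6])[cH:1]1`. That product holds a six-membered ring.

Which bonds change? Two bonds form, O9-C10 and C8-C1. C4-C5 rises to a double bond, while O9-C4 and C5-C8 each drop to a single bond and C10-C1 drops from a triple to a double bond.

The step drawn here, read from left to right, is a [4+2] cycloaddition of an alpha-oxoketene with an alkyne to a 4H-pyran-4-one.

What might one foresee from these structures? The forecaster reasoned that C8 should be highly electrophilic and that C1 should be the nucleophilic end of the alkyne. The forecaster argued that the difluorophenyl ring would enhance that electrophilic character. The forecaster assumed that the four-atom unit would need no costly distortion. These points should keep the barrier down. The forecaster expected a downhill step, since a ketene double bond and an alkyne pi bond would be consumed and two strong sigma bonds would be made. The lone pair of the ring oxygen should add stabilization to the product.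

How high is the barrier? Bare electronic energy is the place to begin. The level is ωB97M-V/def2-TZVP//B3LYP-D3(BJ)/def2-SVP in the gas phase and the energies are given in electronic energy, unless something else is named; a barrier is counted from the separated molecules. The calculation gives a barrier in electronic energy above the separated molecules at ωB97M-V/def2-TZVP//B3LYP-D3(BJ)/def2-SVP in the gas phase that comes to 8.9 kcal/mol. On this height, the blind forecast of 12.0 kcal/mol for the barrier in electronic energy above the separated molecules at ωB97M-V/def2-TZVP//B3LYP-D3(BJ)/def2-SVP in the gas phase came out 3.1 kcal/mol too high.

What does zero-point motion bring? Next comes a barrier in electronic energy with zero-point energy above the separated molecules at ωB97M-V/def2-TZVP//B3LYP-D3(BJ)/def2-SVP in the gas phase that comes to 9.6 kcal/mol.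

And the enthalpy? The enthalpy of activation is the difference in enthalpy between the saddle point and its starting molecules, which takes in the electronic energy, the zero-point energy, the thermal energy and the pressure-volume term. The step shows a barrier in enthalpy above the separated molecules at ωB97M-V/def2-TZVP//B3LYP-D3(BJ)/def2-SVP in the gas phase that comes to 9.4 kcal/mol.

What of free energy? The harmonic treatment leads to a barrier in free energy (harmonic, 1 atm) above the separated molecules at ωB97M-V/def2-TZVP//B3LYP-D3(BJ)/def2-SVP in the gas phase that comes to 21.5 kcal/mol. Treating the low modes after Grimme leads to a barrier in free energy (low modes after Grimme, 1 atm) above the separated molecules at ωB97M-V/def2-TZVP//B3LYP-D3(BJ)/def2-SVP in the gas phase that comes to 22.5 kcal/mol. The standard state is the remaining choice. Changing it in the harmonic treatment brings a barrier in free energy (harmonic, 1 M) above the separated molecules at ωB97M-V/def2-TZVP//B3LYP-D3(BJ)/def2-SVP in the gas phase that comes to 19.6 kcal/mol. Changing it with the Grimme treatment brings a barrier in free energy (low modes after Grimme, 1 M) above the separated molecules at ωB97M-V/def2-TZVP//B3LYP-D3(BJ)/def2-SVP in the gas phase that comes to 20.6 kcal/mol.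

From where is the climb counted? So far the zero has been the separated molecules. The two partners also form a complex at the reactant end of the path. From that complex the climb shows a barrier in electronic energy above the complex of the two partners at ωB97M-V/def2-TZVP//B3LYP-D3(BJ)/def2-SVP in the gas phase that comes to 13.6 kcal/mol. Free energy shows a barrier in free energy (harmonic, 1 atm) above the complex of the two partners at ωB97M-V/def2-TZVP//B3LYP-D3(BJ)/def2-SVP in the gas phase that comes to 16.6 kcal/mol.

How far apart do the two zeros lie? Counted from the complex of the two partners the barrier in electronic energy at B3LYP-D3(BJ)/def2-SVP in the gas phase is 6.5 kcal/mol higher than counted from the separated molecules. The depth of the complex is no sharp number here: in a double-zeta basis close partners borrow each other's basis functions, and that lowers both the complex and the transition state by a few kcal/mol against the separated molecules.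

Where does the step lead? The step has a reaction energy in electronic energy between the separate, relaxed molecules of the two sides at ωB97M-V/def2-TZVP//B3LYP-D3(BJ)/def2-SVP in the gas phase that comes to -70.9 kcal/mol. The blind forecast of -62.0 kcal/mol for the reaction energy in electronic energy between the separate, relaxed molecules of the two sides at ωB97M-V/def2-TZVP//B3LYP-D3(BJ)/def2-SVP in the gas phase came out 8.9 kcal/mol too high. The path has a reaction energy in electronic energy between the minima at the two ends of the path at ωB97M-V/def2-TZVP//B3LYP-D3(BJ)/def2-SVP in the gas phase that comes to -64.2 kcal/mol. The path also has a reaction energy in electronic energy between the minima at the two ends of the path at B3LYP-D3(BJ)/def2-SVP in the gas phase that comes to -67.9 kcal/mol.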